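How do the atoms of the two molecules in the reaction below regroup, bond by bond, on the way from one end of the path to the other?

At the reactant end of the path stand the two molecules on the left of the reaction as drawn: `CC[S@@:5](=O)CC#N.Clc1ccc([C:8](=[O:6])[O:2][OH:9])cc1>>CC[S@@:5](=O)(CC#N)=[O:9].Clc1ccc([C:8]([OH:6])=[O:2])cc1`. The step drawn here, read from left to right, is an oxidation of a sulfoxide to a sulfone by a peracid.

On the left, S5 in `CC[S@@:5](=O)CC#N` carries an ethyl group, a cyanomethyl group and one oxygen atom. In `[O:6]=[C:8]([O:2][OH:9])c1ccc(Cl)cc1` a chlorophenyl ring stands on C8, C8 has a double bond to O6 and a single bond to O2, O2 is joined to O9, and O9 carries H9. On the right, S5 in `CC[S:5](=O)(=[O:9])CC#N` carries O9 as its second oxygen atom, and in `[O:2]=[C:8]([OH:6])c1ccc(Cl)cc1` the former H9 stands on O6. Two bonds form, S5-O9 and H9-O6, and two break, O9-H9 and O9-O2. As drawn, O2-C8 rises to a double bond and C8-O6 drops to a single bond. So O9 passes from O2 to S5, and H9 passes from O9 to O6. Two matters are open: where the transition state lies, and whether these bonds change together or one after the other.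

For the path, barriers are counted from the complex of the two partners; unless something else is named they are given in electronic energy, in the gas phase, at B3LYP-D3(BJ)/def2-SVP. In what comes next, the charges are IAO charges and the bond orders are of Wiberg's kind, in the IAO basis.

Where does the transition state lie? The transition state lies at 40% of the stretch of the path in which the bonds change. The atom to look at there is O9, shared by S5-O9, O9-H9 and O9-O2. At 40% of the stretch of the path in which the bonds change the electronic energy at B3LYP-D3(BJ)/def2-SVP in the gas phase is 13.7 kcal/mol above the complex of the two partners, with S5-O9 at 2.11 Å (bond order 0.35), H9-O6 at 1.63 Å (0.15), O9-H9 at 1.01 Å (0.71), O9-O2 at 1.80 Å (0.51). The calculation gives a barrier of 13.7 kcal/mol in electronic energy above the complex of the two partners at B3LYP-D3(BJ)/def2-SVP in the gas phase. Beside it stands a barrier of 22.9 kcal/mol in electronic energy above the complex of the two partners at ωB97M-V/def2-TZVP//B3LYP-D3(BJ)/def2-SVP in the gas phase.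

How far have the four bonds come at that saddle point? The four forming and breaking bonds have made 25% of their change in bond order at the transition state, on average: by that measure (under 40% early, over 60% late) it is early; where it lies on the way, in per cent of the stretch, is another measure.

Do the bonds change together or one after the other? Along the path O9-O2 changes before S5-O9, and along the path H9-O6 lags behind S5-O9. For the two bonds at H9, along the path H9-O6 and O9-H9 change together. Along the path the bonds change in one stage.

The atoms to look at next are H9 and O6, the pair of the new bond H9-O6. At 99% of the stretch of the path in which the bonds change the electronic energy at B3LYP-D3(BJ)/def2-SVP in the gas phase is 28.9 kcal/mol below the complex of the two partners, with S5-O9 at 1.63 Å (bond order 1.00), H9-O6 at 1.01 Å (0.69), O9-H9 at 1.59 Å (0.16), O9-O2 at 2.29 Å (0.03).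

At 99% of that stretch the path is not yet at its end: the energy there lies 36.6 kcal/mol above the minimum at the product end of the path. The step has a reaction energy of -65.5 kcal/mol in electronic energy between the minima at the two ends of the path at B3LYP-D3(BJ)/def2-SVP in the gas phase. The def2-SVP basis is too small for the bonds of oxidised sulfur. On the same geometries the more reliable ωB97M-V/def2-TZVP gives this step a reaction energy of -79.0 kcal/mol.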